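I start from the drawing: `CC[N:3]=[N+:8]=[N-:9].C[C:7](C=O)=[CH2:6]>>CC[N:3]1[N:8]=[N:9][C@@:7](C)(C=O)[CH2:6]1`. Two bonds have to be made, N3-C6 and N9-C7. Nothing is drawn as broken outright, but C6-C7 drops to a single bond and N3-N8 drops to a single bond. Now I check the ends. N3 carries the ethyl group. C7 carries the methyl group and the formyl group, and C6 is the methylene end. N3 joins C6 and N9 joins C7, so the chain of three nitrogens closes onto the two carbons. That gives `CCN1C[C@](C)(C=O)N=N1`, with a ring of five atoms. As drawn, from left to right, this step is a 1,3-dipolar cycloaddition of an azide to an alkene.

The optimised saddle point is s-cis: the carbonyl group on C7 has its oxygen on the same side of its bond to C7 as the double bond C6-C7. Now the open questions. How high does this saddle point stand above the separated molecules? Is that one number or several? If I keep the geometries and change the level, what happens to it? I commit to one convention before I quote anything. What follows is electronic energy at ωB97M-V/def2-TZVP on geometries from B3LYP-D3(BJ)/def2-SVP in the gas phase, with each barrier counted from the separated molecules, wherever nothing else is named. On that footing I have a barrier that comes to 17.1 kcal/mol above the separated molecules, in electronic energy at ωB97M-V/def2-TZVP//B3LYP-D3(BJ)/def2-SVP in the gas phase.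

That is one figure for one saddle point. Next I hold the geometries fixed and swap the level. The barrier in electronic energy above the separated molecules in the gas phase, always with the saddle point and the minima on both sides as optimised at B3LYP-D3(BJ)/def2-SVP, comes to 10.7 kcal/mol at B3LYP-D3(BJ)/def2-SVP, 17.7 kcal/mol at B3LYP/6-31G(d), 10.1 kcal/mol at B3LYP-D3(BJ)/6-31G(d), 14.1 kcal/mol at ωB97X-D/def2-SVP and 17.1 kcal/mol at ωB97M-V/def2-TZVP. I go through these one by one, each against the level that made the geometry. Set against B3LYP-D3(BJ)/def2-SVP, B3LYP/6-31G(d)//B3LYP-D3(BJ)/def2-SVP raises the barrier, counted from the separated molecules, by 7.0 kcal/mol; both barriers are in electronic energy in the gas phase. Next, set against B3LYP-D3(BJ)/def2-SVP, B3LYP-D3(BJ)/6-31G(d)//B3LYP-D3(BJ)/def2-SVP moves the barrier, counted from the separated molecules, by 0.6 kcal/mol: the two values count as about the same; both barriers are in electronic energy in the gas phase. And the third: set against B3LYP-D3(BJ)/def2-SVP, ωB97X-D/def2-SVP//B3LYP-D3(BJ)/def2-SVP raises the barrier, counted from the separated molecules, by 3.4 kcal/mol; both barriers are in electronic energy in the gas phase.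

One question remains. Where does the step lead, once the ring is closed? The calculation finds a -20.2 kcal/mol reaction energy between the minima at the two ends of the path, in electronic energy at B3LYP-D3(BJ)/def2-SVP in the gas phase. The step has a -25.7 kcal/mol reaction energy between the minima at the two ends of the path, in electronic energy at ωB97M-V/def2-TZVP//B3LYP-D3(BJ)/def2-SVP in the gas phase.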